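`C[O:6][C@@H:8](C)[CH2:4]O`

Three atoms make up the ring in which the bonds change at the saddle point: C8, C4 and H8. What does the step ask of them? In `C[O:6][C@@H:8](C)[CH2:4]O` the carbon C8 carries a methoxy oxygen O6, a methyl group, the hydrogen H8 and the hydroxymethyl carbon C4. On the product side stand `C[O+:6]=[C-:8]C` and `O[CH3:4]`. Reading one side against the other, C8-C4 breaks, C8-H8 breaks, and C4-H8 forms, so the hydrogen goes from C8 to the departing carbon and methanol leaves. O6-C8, drawn single in the reactant, rises to a double bond in the drawn fragment that stays.

A sceptic wants a convention settled ahead of any energy. Here, barriers are counted from the minimum at the reactant end of the path; unless something else is named they are given in electronic energy, in the gas phase, at B3LYP-D3(BJ)/def2-SVP. That level is also the one at which the saddle point and the minima on both sides were optimised; each of the other levels is a single point on those geometries.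

How much does the barrier of this step depend on the level that is named with it? Start with the dispersion term alone. The calculation gives a plain answer: at B3LYP-D3(BJ)/def2-SVP, in electronic energy, the D3(BJ) dispersion term moves the barrier, counted from the minimum at the reactant end of the path, by 0.3 kcal/mol, which counts as about the same.

What happens on going to the two levels with the other basis set? For one of them the calculation finds that in electronic energy in the gas phase, the change from B3LYP-D3(BJ)/def2-SVP to M06-2X/def2-TZVP//B3LYP-D3(BJ)/def2-SVP raises the barrier, counted from the minimum at the reactant end of the path, by 6.2 kcal/mol. For the other it finds that in electronic energy in the gas phase, the change from B3LYP-D3(BJ)/def2-SVP to ωB97M-V/def2-TZVP//B3LYP-D3(BJ)/def2-SVP raises the barrier, counted from the minimum at the reactant end of the path, by 5.9 kcal/mol.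

With the shifts told, what are the heights themselves? The calculation gives them side by side: with the saddle point and the minima on both sides kept as optimised at B3LYP-D3(BJ)/def2-SVP, the barrier in electronic energy above the minimum at the reactant end of the path in the gas phase comes to 77.8 kcal/mol at B3LYP-D3(BJ)/def2-SVP, 78.1 kcal/mol at B3LYP/def2-SVP, 84.0 kcal/mol at M06-2X/def2-TZVP and 83.7 kcal/mol at ωB97M-V/def2-TZVP.

And what does the step cost between its two ends? On the geometry's own level the calculation gives a 62.2 kcal/mol reaction energy in electronic energy between the minima at the two ends of the path at B3LYP-D3(BJ)/def2-SVP in the gas phase. With the dispersion term left off it gives a 60.6 kcal/mol reaction energy in electronic energy between the minima at the two ends of the path at B3LYP/def2-SVP//B3LYP-D3(BJ)/def2-SVP in the gas phase. Next comes a 62.8 kcal/mol reaction energy in electronic energy between the minima at the two ends of the path at M06-2X/def2-TZVP//B3LYP-D3(BJ)/def2-SVP in the gas phase. The remaining level yields a 60.9 kcal/mol reaction energy in electronic energy between the minima at the two ends of the path at ωB97M-V/def2-TZVP//B3LYP-D3(BJ)/def2-SVP in the gas phase.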